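`O=[C:7]=[CH:1]Cl.COC(C[CH:6]=[O:9])OC>>COC(C[C@@H:6]1[C@@H:1](Cl)[C:7](=O)[O:9]1)OC`

`C[CH:1]=[C:7]=O.COC(C[CH:6]=[O:9])OC>>COC(C[C@@H:6]1[C@@H:1](C)[C:7](=O)[O:9]1)OC`

Read from left to right, both reactions drawn here are of one class: each is a [2+2] cycloaddition of a ketene with a carbonyl compound to a beta-lactone.

The two reactions differ in one group: the chloro member has a chlorine atom on C1 of the ketene, and the methyl member has a methyl group on that carbon. In each ketene, C1 also carries a hydrogen atom and is double-bonded to C7, which is double-bonded in turn to an oxygen atom. The partner is the same molecule in both members: an aldehyde with C6 as its carbonyl carbon and O9 as its carbonyl oxygen. A methylene group on C6 links it to a carbon bearing two methoxy groups. Two bonds form in both members: C1-C6 joins the ketene to the aldehyde carbon, and C7-O9 joins the ketene to the aldehyde oxygen. C1-C7 drops to a single bond, and C6-O9 drops to a single bond. The group that varies thus stands on an atom that gains a bond. Each product is a beta-lactone, with a four-membered ring of three carbon atoms and one oxygen atom. In that ring, C7 is the lactone carbonyl carbon, C1 bears the chlorine atom or the methyl group, and C6 bears the side chain with the two methoxy groups.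

Which barrier is the lower is said only for gaps over 1.0 kcal/mol; the kind of energy and the medium stay the same throughout: electronic energy, in the gas phase; a barrier means, for both members, the height above the separated molecules; both levels are asked on one set of geometries, optimised at B3LYP-D3(BJ)/def2-SVP.

At B3LYP-D3(BJ)/def2-SVP one finds a barrier of 10.1 kcal/mol for the chloro member and of 17.8 kcal/mol for the methyl member; between the two lies a gap of 7.7 kcal/mol, the chloro member being the lower.

At B3LYP-D3(BJ)/def2-TZVP the calculation gives 13.4 kcal/mol for the chloro member and 21.0 kcal/mol for the methyl member, a gap of 7.6 kcal/mol with the chloro member as the lower.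

From B3LYP-D3(BJ)/def2-SVP to B3LYP-D3(BJ)/def2-TZVP the chloro member's barrier moves by +3.3 kcal/mol and the methyl member's by +3.2 kcal/mol: the gap (the methyl member's barrier less the chloro member's) goes from +7.7 kcal/mol to +7.6 kcal/mol and so moves by 0.1 kcal/mol.

With 461 pairs of 357 reactions of this class counted, barriers move by 2.8 kcal/mol in the median, gaps by 0.4 kcal/mol, each taken without its sign; in eight of ten pairs the gap moves by 0.8 kcal/mol at most; 338 of the pairs have a gap that is called at B3LYP-D3(BJ)/def2-SVP: at B3LYP-D3(BJ)/def2-TZVP the order is kept in 323 of these, turned round in none and too close to call in 15; this pair is among those counted.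

Turning to a further pair of the class, the gap at B3LYP-D3(BJ)/def2-TZVP is usually found within 0.8 kcal/mol of the gap at B3LYP-D3(BJ)/def2-SVP; a barrier by itself moves by 2.8 kcal/mol in the median, at least twice as far as a gap (0.4 kcal/mol); the 0.8 kcal/mol comes from the spread of the gaps' moves and holds nothing of the error of either level.

Worked on this pair: a move of 0.1 kcal/mol, within the 0.8 kcal/mol that eight of ten keep; the chloro member has the lower barrier at B3LYP-D3(BJ)/def2-SVP and at B3LYP-D3(BJ)/def2-TZVP alike: the order holds.

How often such an estimate holds was counted on some computed cases of the class; for further cases it may hold less often.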